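What did the forecaster have to go on? It had the two drawn molecules, the list of bonds that change, and the method by which the answer would be judged. It had no energy, no optimised geometry and no bond order. To name the molecules: partner A is `C=[CH:2]C`, which bears C2 and H2, and partner B is `[H]/[N:9]=[CH:6]/[CH:3]=[C:8]=[O:5]`, which bears C3, O5, C6, C8 and N9.

What can anyone read off the drawings? C8-C2 forms, N9-H2 forms and C2-H2 breaks. The atoms C2, H2, N9, C6, C3 and C8 close a ring of six at the transition state, and O5 stays outside that ring. The methyl group and the terminal methylene group remain on C2 throughout.

How did the reasoning on the barrier go? The forecaster reasoned that C8 should be an electrophilic site and that N9 should accept a hydrogen readily. It thought that both features would favour the cyclic arrangement. Against this, the forecaster argued that the hydrogen on C2 is vinylic, that its bond to carbon should be strong, and that it would not be aligned beforehand for the transfer. The cost was therefore expected to exceed that of an ordinary transfer of an allylic hydrogen, yet it was not expected to be prohibitive.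

And the geometry? The forecaster pictured a bond from C2 to H2 that would be stretched only in part. It expected the contact between C2 and C8 to be still long, since in the forecaster's view such a carbon should accept attack from a distance. With breaking partway and forming still incomplete, the forecaster concluded that the transition state should lie in the middle of the path.

Which of these questions can be put to the calculation without an energy? The lengths come to hand at once. The bond to ask about is the new carbon-carbon bond, and the optimised saddle point has C8-C2 measuring 2.00 Å at the transition state, against C8-C2 measuring 1.52 Å at the product end of the path. On this distance, the blind forecast of 2.15 Å for C8-C2 at the transition state is 0.15 Å longer than the calculated value and counts as a hit. What of the bond that has to give way? The starting structure shows C2-H2 measuring 1.10 Å at the reactant end of the path, and at the top of the path the calculation finds C2-H2 measuring 1.27 Å at the transition state. The forecast of 1.38 Å for C2-H2 is 0.11 Å longer than the calculated value and counts as a hit. The hydrogen's other contact completes the ring, with N9-H2 measuring 1.43 Å.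

Is this stationary point the right kind of point, and what moves in it? It carries a single imaginary frequency of 1141i cm-1. Within that motion, N9-H2 makes up 51% of the stretching of the three forming and breaking bonds in the imaginary mode, and C2-H2 makes up 46% of the stretching of the three forming and breaking bonds in the imaginary mode.

How far have the bonds come? A convention has to be fixed before that can be answered: the bond orders are of Wiberg's kind, in the IAO basis and the charges are IAO charges, at B3LYP-D3(BJ)/def2-SVP. By that count, C8-C2 has covered 43% of the way to its product bond order at the transition state, and C2-H2 has covered 43% of the way to its product bond order. For the hydrogen's new bond, N9-H2 has covered 37% of the way to its product bond order. Over the set, on average the three forming and breaking bonds stand at 41% of their change in bond order. Where on the path this places the saddle point is then settled: the blind forecast that the transition state would be central holds: this is a central transition state.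

What remains is the height, and a height needs a zero and a method: what follows is electronic energy at ωB97M-V/def2-TZVP on geometries from B3LYP-D3(BJ)/def2-SVP in the gas phase wherever nothing else is named, with each barrier counted from the complex of the two partners. The step ends with a -24.8 kcal/mol reaction energy in electronic energy between the minima at the two ends of the path at ωB97M-V/def2-TZVP//B3LYP-D3(BJ)/def2-SVP in the gas phase. The climb itself comes out as a barrier of 35.4 kcal/mol in electronic energy above the complex of the two partners at ωB97M-V/def2-TZVP//B3LYP-D3(BJ)/def2-SVP in the gas phase. Set beside that number, the blind forecast of 33.0 kcal/mol for the barrier in electronic energy above the complex of the two partners at ωB97M-V/def2-TZVP//B3LYP-D3(BJ)/def2-SVP in the gas phase lies 2.4 kcal/mol under the calculated value.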